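`COC(C)(O)[CH:4](C)[C:7]#[N:6]`

Look at the bonds you have to change. C4-N6 forms and C4-C7 breaks, and that is the whole list. Write the reaction out with its labels: `COC(C)(O)[CH:4](C)[C:7]#[N:6]>>COC(C)(O)[CH:4](C)[N+:6]#[C-:7]`.

What do the drawn structures tell you? In the reactant `COC(C)(O)[CH:4](C)[C:7]#[N:6]`, the carbon C4 carries a methyl group, a hydrogen, the cyano group through C7, and the neighbouring carbon that bears a hydroxyl group, a methoxy group and a methyl group of its own. In the product `[C-:7]#[N+:6][CH:4](C)C(C)(O)OC`, C4 keeps all of these neighbours except one: it is now attached to N6, and C7 sits at the outer end with a formal negative charge, while N6 has a formal positive charge. The triple bond between C7 and N6 is drawn triple on both sides. So the two-atom unit turns round on C4, and nothing else in the skeleton is redrawn.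

Now the questions for you. How high is the saddle point for this turn? And how does that number depend on the level at which you ask for it?

You need a convention for the energies, so take it down once: the level is B3LYP-D3(BJ)/def2-SVP in the gas phase and the energies are given in electronic energy, unless something else is named; a barrier is counted from the minimum at the reactant end of the path. The saddle point and the minima on both sides of it were optimised there, and every other level is a single point on those structures.

Start with the barriers. For this turn of the cyano group, with the saddle point and the minima on both sides kept as optimised at B3LYP-D3(BJ)/def2-SVP, the barrier in electronic energy above the minimum at the reactant end of the path in the gas phase comes to 63.2 kcal/mol at B3LYP-D3(BJ)/def2-SVP, 58.7 kcal/mol at M06-2X/def2-TZVP and 57.9 kcal/mol at ωB97M-V/def2-TZVP.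

What about the two ends of the path? At the geometry's own level the calculation gives an 18.8 kcal/mol reaction energy in electronic energy between the minima at the two ends of the path at B3LYP-D3(BJ)/def2-SVP in the gas phase. Next in the row you find an 18.9 kcal/mol reaction energy in electronic energy between the minima at the two ends of the path at M06-2X/def2-TZVP//B3LYP-D3(BJ)/def2-SVP in the gas phase. The third entry is a 19.3 kcal/mol reaction energy in electronic energy between the minima at the two ends of the path at ωB97M-V/def2-TZVP//B3LYP-D3(BJ)/def2-SVP in the gas phase.

Now set each barrier against that of the geometry's own level, in the same order of levels. For the saddle point of this step, going from B3LYP-D3(BJ)/def2-SVP to M06-2X/def2-TZVP//B3LYP-D3(BJ)/def2-SVP, in electronic energy in the gas phase, lowers the barrier, counted from the minimum at the reactant end of the path, by 4.5 kcal/mol. And the other one? For the same saddle point, going from B3LYP-D3(BJ)/def2-SVP to ωB97M-V/def2-TZVP//B3LYP-D3(BJ)/def2-SVP, in electronic energy in the gas phase, lowers the barrier, counted from the minimum at the reactant end of the path, by 5.3 kcal/mol.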